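`[BH3-:5][NH3+:8].Fc1cccc([CH:6]=[O:7])c1>>[BH2:5][NH2:8].Fc1cccc([CH2:6][OH:7])c1`

`[BH3-:5][NH3+:8].c1coc([CH:6]=[O:7])n1>>[BH2:5][NH2:8].c1coc([CH2:6][OH:7])n1`

The two reactions shown share their class: either one, taken from left to right as drawn, is a transfer of two hydrogens from an amine borane to a carbonyl group.

Same in both: the left-hand side holds the amine borane `[BH3-:5][NH3+:8]` beside an aldehyde, and the right-hand side holds `[BH2:5][NH2:8]` beside a primary alcohol. On the left, B5 carries a formal negative charge and N8 a formal positive one; on the right, both are neutral. New on the right, for the 3-fluorophenyl member and the oxazol-2-yl member alike, are H8-O7 and H5-C6. Gone from the left are H8-N8 and B5-H5. C6-O7 drops to a single bond. The one thing changed from member to member is the group on C6, and C6 is itself an atom whose bonds change: on both sides, the group sits directly on it. In the 3-fluorophenyl member, that group is a six-membered carbon ring joined to C6, with fluorine meta to the joint, which puts the fluorine four bonds from C6. In the oxazol-2-yl member, it is a five-membered ring joined to C6 through the ring carbon between the ring oxygen and the ring nitrogen, which puts both of those atoms two bonds from C6.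

What is compared throughout is the electronic reaction energy in the gas phase; lower means more negative or less positive, and a lower member is named only where the two differ by more than 1.0 kcal/mol; either member's reaction energy is a difference between the separate, relaxed molecules of the two sides: right-hand side less left-hand side; structures are not part of the comparison: reactants and products are those optimised at B3LYP-D3(BJ)/def2-SVP for both levels.

The 3-fluorophenyl member has a reaction energy of -18.4 kcal/mol at B3LYP-D3(BJ)/def2-SVP, the oxazol-2-yl member one of -23.1 kcal/mol; the oxazol-2-yl member's reaction energy is the lower of the two, by 4.7 kcal/mol.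

At ωB97M-V/def2-TZVP the reaction energy of the 3-fluorophenyl member is -21.3 kcal/mol and that of the oxazol-2-yl member -26.7 kcal/mol, so that the oxazol-2-yl member lies 5.4 kcal/mol lower.

The difference, the oxazol-2-yl member's reaction energy less the 3-fluorophenyl member's, is itself a reaction energy: that of a formal exchange, the oxazol-2-yl member's reaction run forwards and the 3-fluorophenyl member's run backwards.

The shifts from B3LYP-D3(BJ)/def2-SVP to ωB97M-V/def2-TZVP are -2.9 kcal/mol (the 3-fluorophenyl member) and -3.6 kcal/mol (the oxazol-2-yl member); with its sign, the difference is -4.7 kcal/mol before and -5.4 kcal/mol after the change, 0.7 kcal/mol apart.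

For this class the count runs over 271 pairs, which draw on 249 reactions: one reaction energy shifts by 1.7 kcal/mol and a pair's difference by 0.5 kcal/mol (median sizes); in eight pairs out of ten the difference changes by 1.3 kcal/mol at most; for the 198 pairs that can be ranked at B3LYP-D3(BJ)/def2-SVP, the ranking at ωB97M-V/def2-TZVP is the same in 183, reversed in none and too close to call in 15; this pair was itself counted.

If the pair is a new one of this class, the difference at ωB97M-V/def2-TZVP can be put equal to the one at B3LYP-D3(BJ)/def2-SVP, a rule that is off by 1.3 kcal/mol or less eight times out of ten; the ranking is kept in 183 of 198 ranked pairs; the 0.5 kcal/mol of a difference compares with 1.7 kcal/mol for a reaction energy on its own: at least double; agreement between the two settings is counted; the accuracy of either level is a separate matter.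

This pair: a change of 0.7 kcal/mol in the difference, within the 1.3 kcal/mol that covers eight pairs in ten; and the oxazol-2-yl member keeps the lower reaction energy from B3LYP-D3(BJ)/def2-SVP to ωB97M-V/def2-TZVP.

How often such an estimate holds was counted on some computed cases of the class; for further cases it may hold less often.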